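`C[C:3]1=[CH:1][CH2:5][S:4](=O)(=O)[CH2:6][CH:9]=[C:10]1C#N>>C/[C:3]([CH:1]=[CH2:5])=[C:10](\C#N)[CH:9]=[CH2:6].O=[S:4]=O`

`C[C:3]1=[CH:1][CH2:5][S:4](=O)(=O)[CH2:6][CH:9]=[C:10]1c1cc(F)cc(F)c1>>C/[C:3]([CH:1]=[CH2:5])=[C:10](\c1cc(F)cc(F)c1)[CH:9]=[CH2:6].O=[S:4]=O`

The two reactions shown share their class: either one, taken from left to right as drawn, is a cheletropic loss of sulfur dioxide from a 2,7-dihydrothiepine 1,1-dioxide to a hexa-1,3,5-triene whose middle double bond is cis along the chain. Both the cyano member and the 3,5-difluorophenyl member have one molecule on the left-hand side and two on the right-hand side. The molecule on the left-hand side is a seven-membered ring of six carbon atoms and one sulfur atom, and the sulfur atom carries two oxygen atoms. The ring order is S4, C5, C1, C3, C10, C9, C6, and C6 is bonded to S4. The right-hand side holds sulfur dioxide, made up of S4 and its two oxygen atoms, and an open chain of the six carbon atoms, with C5 and C6 as its two ends. The bonds C5-S4 and C6-S4 are gone on the right-hand side. C5-C1, C3-C10 and C9-C6 each rise to a double bond, and C1-C3 and C10-C9 each drop to a single bond. These changes are the same in both members. The one group that differs stands on C10 on both sides: a cyano group in the cyano member, a 3,5-difluorophenyl group in the 3,5-difluorophenyl member. C10 is thus an atom whose bond orders change, and the group sits directly on it. The two broken bonds lie further off, with C9 and C6 between C10 and S4. On the right-hand side C10 is an inner carbon of the chain.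

Two reaction energies within 1.0 kcal/mol of each other are too close to call; otherwise the more negative one is named as the lower; a reaction energy is, for both members, the difference between the separate, relaxed molecules of the two sides, left-hand side subtracted from right-hand side; the four reaction energies are electronic energies, computed at B3LYP-D3(BJ)/def2-SVP; reactants and products keep their gas-phase structures, and the solvent model is applied to these in a single-point calculation. The reaction energies in the gas phase are 10.4 kcal/mol (the cyano member) and 16.1 kcal/mol (the 3,5-difluorophenyl member): the cyano member is lower in reaction energy by 5.7 kcal/mol. For the reaction energy in a conductor-like polarizable continuum model of acetonitrile the calculation returns 13.3 kcal/mol for the cyano member and 19.5 kcal/mol for the 3,5-difluorophenyl member: a difference of 6.2 kcal/mol, and the cyano member lies lower. Subtracting the cyano member's reaction energy from the 3,5-difluorophenyl member's gives the energy of a formal exchange: the 3,5-difluorophenyl member's reaction forwards, the cyano member's backwards. Putting the conductor-like model of acetonitrile in place of the gas phase shifts the cyano member's reaction energy by +2.9 kcal/mol and the 3,5-difluorophenyl member's by +3.4 kcal/mol; the difference between the two changes by 0.5 kcal/mol, from +5.7 kcal/mol to +6.2 kcal/mol. For this class the count runs over 128 pairs, which draw on 92 reactions: the median sizes are 3.0 kcal/mol for the shift of a reaction energy and 0.4 kcal/mol for the change of a difference; in eight pairs out of ten the change stays at 0.7 kcal/mol or less; ranking is possible in the gas phase for 82 pairs: in the conductor-like model of acetonitrile the ranking comes out the same in 70, opposite in none, too close to call in 12; this pair was itself counted. For a pair of the class that was not counted, the difference in the gas phase serves as the estimate in the conductor-like model of acetonitrile, to within 0.7 kcal/mol eight times out of ten; the ranking is kept in 70 of 82 ranked pairs; single reaction energies are shifted at least twice as much, 3.0 kcal/mol against 0.4 kcal/mol in the median; what is measured is the change of medium, not the error of the continuum model. For this pair the rule is off by 0.5 kcal/mol, a miss within the 0.7 kcal/mol that covers eight pairs in ten; and the cyano member keeps the lower reaction energy from the gas phase to the conductor-like model of acetonitrile.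

How often such an estimate holds was counted on some computed cases of the class; for further cases it may hold less often.

With the geometries unchanged, a better level, ωB97M-V/def2-TZVP, gives gas-phase reaction energies of +18.4 kcal/mol for the cyano member and +23.6 kcal/mol for the 3,5-difluorophenyl member.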